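`F[C:2]([CH2:5][CH2:8][CH:3]=[CH2:6])=[CH2:7]`

Begin with the ring of six atoms in which the bonds change at the transition state, a boat made up of C2, C5, C8, C3, C6 and C7, in the reaction `F[C:2]([CH2:5][CH2:8][CH:3]=[CH2:6])=[CH2:7]>>F[C:2](=[CH2:5])[CH2:7][CH2:6][CH:3]=[CH2:8]`. What do you see on the left? You see an open chain of six carbons, running C7, C2, C5, C8, C3, C6, with a double bond at each end: C2-C7 on one side, C3-C6 on the other. The fluorine is bonded to C2. C5 and C8 are the two methylene carbons in the middle of the chain, joined by the single bond C5-C8. C6 and C7, the two terminal methylene carbons, are not bonded to each other.

Now turn to the right side. Which bond is new? C6-C7 forms, joining the two ends of the chain. Which bond is lost? C5-C8 breaks, in the middle of the chain. That makes one bond formed and one broken. And the double bonds? C2-C5 rises to a double bond, and so does C3-C8, while C2-C7 drops to a single bond, and so does C3-C6. This is a Cope rearrangement.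

Read the new chain from end to end: C5, C2, C7, C6, C3, C8. The fluorine is still on C2. C5 now stands where C7 stood, C7 where C5 stood, C6 where C8 stood and C8 where C6 stood. Take away the labels and the two sides are one and the same compound as drawn: a chain of six carbons with a double bond at each end and a fluorine on the second carbon.

How high is the pass through that boat?

No structure was relaxed in a solvent: each number there rests on single points at the gas-phase geometries and is set against the gas phase; energies are electronic, at B3LYP-D3(BJ)/def2-SVP, the barrier counted from the minimum at the reactant end of the path; 0.5 kcal/mol or less counts as about the same. The calculation gives this boat a barrier of 38.3 kcal/mol in the gas phase. For acetonitrile, the conductor-like model raises the barrier by 0.1 kcal/mol; SMD leaves it unchanged to the tenth of a kcal/mol: both count as about the same as in the gas phase. For toluene, the conductor-like model raises the barrier by 0.1 kcal/mol; SMD raises it by 0.1 kcal/mol: both count as about the same as in the gas phase. Between the two solvents in the conductor-like model the barrier differs by 0.0 kcal/mol, which counts as about the same. The charges are IAO charges. The labelled atoms are the carbons C2, C3, C5, C6, C7 and C8 of the chain as drawn, and at them C6-C7 forms, C5-C8 breaks, C2-C5 and C3-C8 rise to double bonds, and C2-C7 and C3-C6 drop to single bonds. Signs aside, the labelled atoms bear about as much charge at the transition state as at the reactant end of the path. Take 100 steps computed alike whose labelled atoms bear about as much charge, signs aside, at the transition state: acetonitrile in the conductor-like model lowers the barrier in 54 of them, leaves it about the same in 33 and raises it in 13; this step is among the 33 with about the same barrier; in SMD acetonitrile leaves this step's barrier about the same.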